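Which bonds have to be made and broken here, and between which labelled atoms? Read them off the drawing: `C/[CH:5]=[C:7](N)/[C:6](O)=[CH:4]\C>>C[CH:5]1[C:7](N)=[C:6](O)[CH:4]1C`. The class of this step gathers steps that start from one molecule, drawn from a public data set and recomputed alike, in each of which, as here, a carbon-carbon bond forms, a carbon-carbon single bond becomes a double bond and two carbon-carbon double bonds become single bonds. Of a structure only the changing bonds, and which of them have an atom in common, decide on membership; 10 non-hydrogen atoms is the largest member's size.

What do you have in hand at the start? You have one open-chain molecule, a diene whose four carbons run in the order C5, C7, C6, C4. C5-C7 and C6-C4 are drawn as double bonds, and C6-C7 is the single bond joining them. What sits on these atoms? C5 and C4 are the two ends of the diene, and each carries one hydrogen and one methyl group. C7 carries an amino group and C6 a hydroxyl group.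

Which bond has to be made? C4-C5 forms, joining the two ends. Does any bond break outright? None does. C6-C4 drops to a single bond, C7-C5 drops to a single bond, and C6-C7 rises to a double bond. At the saddle point, the reacting atoms C4, C5, C6 and C7 form a ring of four atoms.

What do you get? You get a cyclobutene: its new ring holds four carbons, and its one double bond now joins the carbons bearing the amino and hydroxyl groups.

Barriers from the minimum at the reactant end of the path, in electronic energy, in the gas phase, on geometries optimised at B3LYP-D3(BJ)/def2-SVP. The barrier of this step: 43.0 kcal/mol at B3LYP-D3(BJ)/def2-SVP; 43.6 kcal/mol at ωB97M-V/def2-TZVP; the move, +0.6 kcal/mol. In its class, 388 steps computed alike, the same change comes to +1.2 kcal/mol in the median and to between -0.1 kcal/mol and +2.5 kcal/mol in eight of ten: this step lies inside that span. A median move of +1.2 kcal/mol is less than the scatter around it: the allowance counts for more than the median; for a next step computed alike expect the barrier at ωB97M-V/def2-TZVP within 1.3 kcal/mol of its barrier at B3LYP-D3(BJ)/def2-SVP plus the class's median: in the class itself that held for eight of ten or more of the steps. Left as it stands, this step's 43.0 kcal/mol at B3LYP-D3(BJ)/def2-SVP lies 0.6 kcal/mol from its barrier at ωB97M-V/def2-TZVP; the sum with the median, 44.2 kcal/mol, is 0.6 kcal/mol off, within the allowance. The 388 steps counted include this step.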